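`C[C@@H](O)C[CH2:1][OH:5]`

The bonds that have to be made and broken are named by the labels C1 and O5 in `C[C@@H](O)C[CH2:1][OH:5]>>C[C@@H](O)C[CH:1]=[O:5].[H][H]`, and by H1 and H5, hydrogens that start on those atoms. A hydrogen-hydrogen bond forms, a carbon-hydrogen bond breaks, a hydrogen-oxygen bond breaks and a carbon-oxygen single bond becomes a double bond: this step and the other members of its class, steps that start from one molecule, taken from two public data sets and computed anew, share this pattern of bonds. The class takes in which changing bonds share an atom and leaves out all else in a structure; in size the members go up to 9 non-hydrogen atoms. The reactant `C[C@@H](O)C[CH2:1][OH:5]` is a four-carbon diol, and the reacting atoms lie at its primary alcohol end. C1 is a methylene carbon that bears H1, one further hydrogen, the oxygen O5 and a neighbouring chain carbon. O5 carries H5 as its hydroxyl hydrogen, which places the two named hydrogens on adjacent atoms, one on carbon and one on oxygen. The neighbouring chain carbon is an unlabelled methylene group, and it leads to a stereocentre carrying a second hydroxyl group and a methyl group. In this step one molecule gives two. C1-H1 breaks, O5-H5 breaks and H1-H5 forms, and the two hydrogens leave as the dihydrogen molecule `[H][H]`. At the saddle point the reacting atoms C1, H1, H5 and O5 form a ring of four atoms. The organic product `C[C@@H](O)C[CH:1]=[O:5]` is an aldehyde: C1-O5 rises to a double bond, C1 now bears a single hydrogen, and O5 bears none. Both barriers are electronic energies in the gas phase, counted from the minimum at the reactant end of the path, on geometries from B3LYP-D3(BJ)/def2-SVP. From B3LYP-D3(BJ)/def2-SVP to ωB97M-V/def2-TZVP this step's barrier goes from 85.4 kcal/mol to 87.7 kcal/mol: by +2.3 kcal/mol. The class's own record, 106 steps computed alike: a median move of +2.6 kcal/mol, eight of ten from +1.9 kcal/mol to +5.4 kcal/mol: this step lies inside that span. Here the allowance outweighs the class's median move, +2.6 kcal/mol; take the barrier at B3LYP-D3(BJ)/def2-SVP of a next step computed alike and add the median of its class; the barrier at ωB97M-V/def2-TZVP should lie within 2.8 kcal/mol of that: it held in eight of ten or more of these steps. Taken as it is, this step's barrier at B3LYP-D3(BJ)/def2-SVP misses the one at ωB97M-V/def2-TZVP by 2.3 kcal/mol; with the median added it reads 88.0 kcal/mol and misses by 0.3 kcal/mol: within the allowance. This step is one of the 106 steps counted.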